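`CC/[CH:7]=[N+:3](/C)[CH2-:9].C[C:8](CO)=[CH2:6]`

Two bonds have to be made here, C7-C8 and C9-C6. Two drawn double bonds change as well: C7-N3 drops to a single bond, and so does C8-C6. Take nothing on trust and read the structures: `CC/[CH:7]=[N+:3](/C)[CH2-:9].C[C:8](CO)=[CH2:6]>>CC[C@@H:7]1[N:3](C)[CH2:9][CH2:6][C@:8]1(C)CO`. As drawn, from left to right, this step is a 1,3-dipolar cycloaddition of an azomethine ylide to an alkene.

On the left, N3 carries a methyl group and a formal positive charge, C9 is a methylene end with a formal negative charge, and C7 bears an ethyl group. In the alkene, C6 is a methylene end, and C8 carries a methyl group and a hydroxymethyl group. In the drawn product, N3, C7, C8, C6 and C9 make up a ring of five atoms, with C7 and C8 as adjacent stereocentres. C7 is joined to C8, the alkene carbon with two substituents, and C9 to C6, the alkene carbon with none. Count the hydrogens too: C7 has one on both sides, C9 two, C6 two, and C8 none, so the drawing moves no hydrogen. In the drawn product N3 and C9 carry no formal charge.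

The drawing settles the connectivity and stops there; the rest has to come from the calculation. Unless something else is named, barriers are counted from the complex of the two partners and given in electronic energy, in the gas phase, at B3LYP-D3(BJ)/def2-SVP. The charges are IAO charges and the bond orders are of Wiberg's kind, in the IAO basis. This transition state is endo, with the methyl group on C8 as the reference group.

Where on the way does it stand? The transition state comes at 36% of the stretch of the path in which the bonds change. What do C7-C8 and C9-C6 measure at that place, and where does the energy stand? 36% of the way along the stretch of the path in which the bonds change, the electronic energy at B3LYP-D3(BJ)/def2-SVP in the gas phase lies 5.2 kcal/mol above the complex of the two partners; C7-C8 measures 2.48 Å (bond order 0.25), C9-C6 measures 2.44 Å (0.29). How high is the barrier, then, at each of the two levels? The climb comes to a 5.2 kcal/mol barrier at B3LYP-D3(BJ)/def2-SVP in the gas phase, in electronic energy, above the complex of the two partners, and beside it stands a 7.6 kcal/mol barrier at ωB97M-V/def2-TZVP//B3LYP-D3(BJ)/def2-SVP in the gas phase, in electronic energy, above the complex of the two partners. What share of their change in bond order have C7-C8 and C9-C6 made at this saddle point? At the transition state the two forming bonds stand, on average, at 26% of their change in bond order; under 40% counts as early and over 60% as late, so it is early; the per cent of the stretch measures something else, the place on the way.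

What do C7-C8 and C9-C6 measure further on? 99% of the way along the stretch of the path in which the bonds change, the electronic energy at B3LYP-D3(BJ)/def2-SVP in the gas phase lies 42.9 kcal/mol below the complex of the two partners; C7-C8 measures 1.73 Å (bond order 0.90), C9-C6 measures 1.60 Å (0.97). The path goes on beyond the point at 99% of that stretch: the energy there is still 15.2 kcal/mol above the minimum at the product end of the path. The calculation gives a -58.1 kcal/mol reaction energy at B3LYP-D3(BJ)/def2-SVP in the gas phase, in electronic energy, between the minima at the two ends of the path.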